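The question is how high the barrier of the step `COC/[C:3](=[N:7]\C)[O:1][C:6](C)=O>>COC[C:3]([N:7](C)[C:6](C)=O)=[O:1]` stands, and what that figure depends on.

In the reactant, C3 carries a methoxymethyl group, is double-bonded to N7 and is single-bonded to O1. N7 carries a methyl group, and O1 carries the acetyl group, whose carbonyl carbon is C6. The bond N7-C6 forms and the bond O1-C6 breaks, while C3-N7 drops to a single bond and C3-O1 rises to a double bond. As drawn, from left to right, this step is a Mumm rearrangement.

The forecaster pictured N7, C3, O1 and C6 in one small ring at the transition state. It expected that ring to be costly since the lone pair of N7 would have to reach C6 across compressed angles. It thought the move of the double bond from the carbon-nitrogen to the carbon-oxygen position would add to that cost. The forecaster reasoned that the imide should lie below the imidate ester because an amide would be stabilised more than an imidate. It expected competition between the two acyl groups for the nitrogen lone pair to temper that gain.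

Energies come next. What follows is electronic energy at ωB97M-V/def2-TZVP on geometries from B3LYP-D3(BJ)/def2-SVP in the gas phase wherever nothing else is named, with each barrier counted from the reactant at its lowest located minimum. The calculation finds a barrier of 20.5 kcal/mol in electronic energy above the reactant at its lowest located minimum at ωB97M-V/def2-TZVP//B3LYP-D3(BJ)/def2-SVP in the gas phase. The blind forecast of 42.0 kcal/mol for the barrier in electronic energy above the reactant at its lowest located minimum at ωB97M-V/def2-TZVP//B3LYP-D3(BJ)/def2-SVP in the gas phase was 21.5 kcal/mol too high.

This figure has a starting point and a level, and each can be changed. A second zero lies on the path itself, and there the same saddle point has a barrier of 17.6 kcal/mol in electronic energy above the minimum at the reactant end of the path at ωB97M-V/def2-TZVP//B3LYP-D3(BJ)/def2-SVP in the gas phase.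

The level comes next, on unchanged structures. With the saddle point and the minima on both sides kept as optimised at B3LYP-D3(BJ)/def2-SVP, the barrier in electronic energy above the reactant at its lowest located minimum in the gas phase comes to 18.4 kcal/mol at B3LYP-D3(BJ)/def2-SVP, 18.9 kcal/mol at B3LYP/6-31G(d), 18.9 kcal/mol at B3LYP-D3(BJ)/6-31G(d) and 20.5 kcal/mol at ωB97M-V/def2-TZVP. Two shifts belong beside this comparison. In electronic energy in the gas phase, the change from B3LYP-D3(BJ)/def2-SVP to B3LYP/6-31G(d)//B3LYP-D3(BJ)/def2-SVP moves the barrier, counted from the reactant at its lowest located minimum, by 0.5 kcal/mol, which counts as about the same. Likewise, in electronic energy in the gas phase, the change from B3LYP-D3(BJ)/def2-SVP to B3LYP-D3(BJ)/6-31G(d)//B3LYP-D3(BJ)/def2-SVP moves the barrier, counted from the reactant at its lowest located minimum, by 0.5 kcal/mol, which counts as about the same.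

Last comes the place where the step leads. The step has a reaction energy in electronic energy between the minima at the two ends of the path at ωB97M-V/def2-TZVP//B3LYP-D3(BJ)/def2-SVP in the gas phase that comes to -18.7 kcal/mol. The same minima also carry a reaction energy in electronic energy between the minima at the two ends of the path at B3LYP-D3(BJ)/def2-SVP in the gas phase that comes to -20.7 kcal/mol. The two sides show a reaction energy in electronic energy between the separate, relaxed molecules of the two sides at ωB97M-V/def2-TZVP//B3LYP-D3(BJ)/def2-SVP in the gas phase that comes to -16.3 kcal/mol. On this quantity, the blind forecast of -14.0 kcal/mol for the reaction energy in electronic energy between the separate, relaxed molecules of the two sides at ωB97M-V/def2-TZVP//B3LYP-D3(BJ)/def2-SVP in the gas phase was 2.3 kcal/mol too high.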